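A: On seeing the structures, the forecaster pictured a four-centre rearrangement that ends in fragmentation. The starting molecule is `[H]/N=[C:2](\[NH:6]N)[N:9](C)[N:7]=C`. N6 carries an amino group and is bonded to C2. N9 carries a methyl group and is bonded to both C2 and N7.

B: And what must change, read from the drawing alone?

A: N6-N7 forms, N6-C2 breaks and N9-N7 breaks. The fragments are `C[N:9]=[C:2]=N` and `C=[N:7][NH:6]N`. C2, N6, N7 and N9 are the reacting atoms, a ring of four at the transition state.

B: How did the forecaster get from there to a barrier?

A: The forecaster reasoned that angles in such a ring would be forced away from their usual values. It thought that the lone pair on N6 would overlap poorly with N7 while N9 was still partly attached. The forecaster argued that stretching two single bonds at once should cost a good deal. It reasoned that the drive toward the cumulated product should keep the barrier under the extremes of hydrocarbon shifts.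

B: And the geometry of the saddle point?

A: Both breaking bonds were expected to be stretched but not yet severed. The forecaster thought bond breaking would be the main event, and it assumed that the products would lie a little above the reactant or level with it. The forecaster concluded that the transition state should therefore sit midway.

B: Then take the calculated geometry, starting with the bond from carbon to the migrating nitrogen.

A: In the optimised structures one finds N6-C2 at 1.40 Å at the reactant end of the path, and then N6-C2 at 1.49 Å at the transition state. The forecast of 1.95 Å for N6-C2 is 0.46 Å longer than the calculated value.

B: What of the nitrogen-nitrogen link that has to go?

A: That bond starts as N9-N7 at 1.36 Å at the reactant end of the path and reaches N9-N7 at 2.08 Å at the transition state. On this second distance, the forecast of 1.85 Å for N9-N7 is 0.23 Å shorter than the calculated value.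

B: The new bond?

A: The saddle point has N6-N7 at 1.90 Å, against N6-N7 at 1.35 Å at the product end of the path.

B: Lengths are one measure. How far has each bond come in bond order?

A: A convention is needed here: charges are IAO charges and bond orders are Wiberg bond orders in the IAO basis, at B3LYP-D3(BJ)/def2-SVP. By that measure N9-N7 has covered 67% of the way to its product bond order at the transition state, while N6-N7 has covered 43% of the way to its product bond order. For the remaining bond, N6-C2 has covered 21% of the way to its product bond order.

B: Does the calculation say anything on sequence?

A: For one pair it does: along the path N6-C2 lags behind N9-N7. Also, the path runs in one stage.

B: And averaged over the three?

A: The three forming and breaking bonds have made 44% of their change in bond order on average at the transition state. As to where the saddle point lies, the blind forecast that the transition state would be central holds: the transition state is central.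

B: Which motion carries the system over the top?

A: The vibrational analysis yields a single imaginary frequency of 493i cm-1, and of the stretching of the three forming and breaking bonds in the imaginary mode, N6-N7 makes up 67%.

B: Now the energies. From where are they counted?

A: The convention is that barriers are counted from the minimum at the reactant end of the path; unless something else is named they are given in electronic energy, in the gas phase, at M06-2X/def2-TZVP//B3LYP-D3(BJ)/def2-SVP. The fragmentation comes with a reaction energy in electronic energy between the minima at the two ends of the path at M06-2X/def2-TZVP//B3LYP-D3(BJ)/def2-SVP in the gas phase that comes to 12.3 kcal/mol. At this level and between these minima, the products lie further above the reactant than the forecaster assumed.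

B: How high is the climb?

A: The calculation finds a barrier in electronic energy above the minimum at the reactant end of the path at M06-2X/def2-TZVP//B3LYP-D3(BJ)/def2-SVP in the gas phase that comes to 85.4 kcal/mol. The blind forecast of 42.0 kcal/mol for the barrier in electronic energy above the minimum at the reactant end of the path at M06-2X/def2-TZVP//B3LYP-D3(BJ)/def2-SVP in the gas phase lies 43.4 kcal/mol under the calculated value.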